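In `c1(N(C(c2ccc(F)cc2)=O)C[CH:1]=[CH2:2])[c:6]c(ccc1Sc1c(cccc1)CN(C)C)Br>>c1(Sc2c(cccc2)CN(C)C)ccc(Br)[c:6]2[C@@H:1]([CH2:2])CN(C(c3ccc(F)cc3)=O)c21`, one bond has to form, C1-C6, and none is drawn as breaking. C2-C1 drops to a single bond. The step is a closure of a five-membered ring by an aryl radical on an allyl group.

In the reactant, C6 is the ring carbon with the unpaired electron, and it stands between the carbon bearing bromine and the carbon bearing nitrogen. That nitrogen also holds the allyl group and a benzoyl group with fluorine in the para position. The allyl group is attached through its methylene carbon; next comes C1, and C2 is the terminal carbon. The ring carbon on the other side of the nitrogen-bearing carbon carries a sulfur atom, and this sulfur links to a second benzene ring with a dimethylaminomethyl group. In the product, C2 is a methylene carbon with the unpaired electron, attached to C1 outside the new ring.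

How close are C1 and C6 at the saddle point? How far has C2-C1 stretched there? How high does the barrier lie, and where does the step finish?

The reactant has C2-C1 measuring 1.32 Å at the reactant end. The optimised saddle point shows a C1-C6 length of 2.35 Å at the saddle and a C2-C1 distance of 1.34 Å in the transition state. On the other side, the computation yields C1-C6 measuring 1.53 Å at the path's end and a C2-C1 distance of 1.48 Å at the path's end.

Now the energies: gas-phase electronic energy is meant, measured from the reactant-side minimum. The neural network potential OrbMol v2 yielded both energies and geometries. The computation shows a barrier of 2.5 kcal/mol. For the balance of the step, it gives a reaction energy of -33.7 kcal/mol, between the two end minima. The barrier is that of a single initial conformer. The potential approximates ωB97M-V with def2-TZVPD.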